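The groups at the reacting atoms can be read off the drawing: `C[N-:7][N+:3]#[C:1]c1ccc(F)cc1.CCO[C:5]#[CH:8]>>CCO[c:5]1[c:1](-c2ccc(F)cc2)[n:3][n:7](C)[cH:8]1`. As drawn, from left to right, this step is a 1,3-dipolar cycloaddition of a nitrile imine to an alkyne. The nitrile imine `C[N-:7][N+:3]#[C:1]c1ccc(F)cc1` is a chain of three reacting atoms, C1, N3 and N7. At one end, C1 carries a phenyl ring with fluorine para to the point of attachment, and a triple bond joins C1 to N3, which bears the formal positive charge. At the other end, N7 bears the formal negative charge and a methyl group. The alkyne `[CH:8]#[C:5]OCC` is ethoxyacetylene: its triple bond runs between C5 and C8, C5 carries the ethoxy group through oxygen, and C8 is the terminal carbon, with one hydrogen. On the right stands one neutral molecule, the pyrazole `CCO[c:5]1[cH:8][n:7](C)[n:3][c:1]1-c1ccc(F)cc1`, and the atoms of both reactants all appear in it, with no second product beside it. Two bonds are new on the product side. C1-C5 joins the carbon bearing the fluorophenyl group to the carbon bearing the ethoxy group, and N7-C8 joins the nitrogen bearing the methyl group to the carbon bearing the hydrogen. The five-membered ring of the product runs C1, N3, N7, C8, C5 and back to C1. No link between labelled atoms is gone: C1-N3 and C5-C8, each drawn triple on the left, stand as ring bonds on the right.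

The comparison is of electronic energies in the gas phase; one set of geometries, optimised at B3LYP-D3(BJ)/def2-SVP, serves both levels; by reaction energy is meant the difference between the separate, relaxed molecules of the two sides. From M06-2X/def2-TZVP to ωB97M-V/def2-TZVP this step's reaction energy goes from -113.5 kcal/mol to -117.9 kcal/mol, a shift of -4.4 kcal/mol. Over 384 counted steps of this class, the same change of level shifts the reaction energy by -4.0 kcal/mol in the median, by -5.1 kcal/mol to -3.1 kcal/mol in eight of ten; this step, one of those counted, lies inside that span. Given a further step of the class, take 4.0 kcal/mol off its reaction energy at M06-2X/def2-TZVP to estimate the one at ωB97M-V/def2-TZVP, give or take 1.1 kcal/mol, that span's farthest reach from its median; it is the shift's spread that the margin measures: how near either level comes to the true value is another matter. On this step: -113.5 kcal/mol less 4.0 kcal/mol gives -117.5 kcal/mol; the calculation at ωB97M-V/def2-TZVP has -117.9 kcal/mol; 0.4 kcal/mol apart, inside the margin.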